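Start from the drawing: `CC[C:1]#[N+:8][CH2-:7].C[C:3]#[C:9]C1OCCO1>>CC[C:1]1=[N:8][CH2:7][C:3](C)=[C:9]1C1OCCO1`. C1 carries an ethyl group and is bonded to N8, which bears the positive charge; C7, the methylene end on N8, bears the negative charge. On the other partner, C3 carries a methyl group. C9 carries a dioxolane ring, a five-membered ring with two oxygens, attached through the carbon between those oxygens. Two bonds must form, C1-C9 and C7-C3. C1, N8, C7, C3 and C9 then make up a new five-membered ring, with the ethyl group and the dioxolane ring on neighbouring ring atoms and the methyl group on the ring atom bonded to C7. The triple bonds C9-C3 and C1-N8 are double bonds in the product.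

The step drawn here, read from left to right, is a 1,3-dipolar cycloaddition of a nitrile ylide to an alkyne.

The saddle point and the minima on both sides were optimised at B3LYP-D3(BJ)/def2-SVP; every other level in these notes is a single point on those geometries. What is open: how far does the barrier of this one saddle point differ from level to level, and what does each level give for the reaction energy?

Convention for these notes: unless something else is named, an energy here is an electronic energy at B3LYP-D3(BJ)/def2-SVP in the gas phase and a barrier is counted from the complex of the two partners. Shifts come before barriers. Take B3LYP/def2-SVP to begin with, the level that leaves out the dispersion term: at B3LYP-D3(BJ)/def2-SVP, in electronic energy, the D3(BJ) dispersion term lowers the barrier, counted from the complex of the two partners, by 2.1 kcal/mol. Next is a different functional with a different basis set, M06-2X/def2-TZVP: in electronic energy in the gas phase, the change from B3LYP-D3(BJ)/def2-SVP to M06-2X/def2-TZVP//B3LYP-D3(BJ)/def2-SVP moves the barrier, counted from the complex of the two partners, by 1.0 kcal/mol: the two values count as about the same.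

Now for the barriers themselves: the barrier in electronic energy above the complex of the two partners in the gas phase, always with the saddle point and the minima on both sides as optimised at B3LYP-D3(BJ)/def2-SVP, comes to 10.4 kcal/mol at B3LYP-D3(BJ)/def2-SVP, 12.5 kcal/mol at B3LYP/def2-SVP and 11.4 kcal/mol at M06-2X/def2-TZVP.

For the whole step, the geometry's own level comes with a -88.0 kcal/mol reaction energy at B3LYP-D3(BJ)/def2-SVP in the gas phase, in electronic energy, between the minima at the two ends of the path. Next comes a -84.1 kcal/mol reaction energy at B3LYP/def2-SVP//B3LYP-D3(BJ)/def2-SVP in the gas phase, in electronic energy, between the minima at the two ends of the path. The remaining single point gives a -88.2 kcal/mol reaction energy at M06-2X/def2-TZVP//B3LYP-D3(BJ)/def2-SVP in the gas phase, in electronic energy, between the minima at the two ends of the path.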